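`c1ccc([S@:4]([S:9][CH3:6])=[O:3])nc1`

Bonds to sort out, H6-O3 to make, H6-C6 and S9-S4 to break, on this reaction: `c1ccc([S@:4]([S:9][CH3:6])=[O:3])nc1>>[CH2:6]=[S:9].c1ccc([S:4][OH:3])nc1`. As drawn, from left to right, this step is a syn elimination of a thiosulfinate over five centres, giving a thiocarbonyl compound and a sulfenic acid.

Left side, one molecule, `[CH3:6][S:9][S@:4](=[O:3])c1ccccn1`: a methyl group sits on S9, S9 is bonded to S4, and O3 is the sulfinyl oxygen on S4. C6 is the methyl carbon, and H6 is one of its three hydrogens. S4 also bears a pyridine ring, through the ring carbon next to the ring nitrogen; note to self, that nitrogen is no reacting atom. The drawing marks S4 as a stereocentre on this side. Right side, two molecules. `[CH2:6]=[S:9]` is thioformaldehyde, built on C6 and S9, with C6 as its methylene end. C6-S9 rises to a double bond. `[OH:3][S:4]c1ccccn1` is the sulfenic acid, and the drawing puts no stereo mark on S4 there. S4-O3 drops to a single bond, and H6 ends on O3. S9-S4 is the sole link between the non-hydrogen atoms that end up in thioformaldehyde and those that end up in the acid. At the transition state, the reacting atoms H6, C6, S9, S4 and O3 form a ring of five atoms. Formal charges: none drawn on either side.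

For both reaction energies the reactant side's energy is taken off the product side's: a difference between the separate, relaxed molecules of the two sides; the class is one in which one molecule becomes two; geometries, harmonic frequencies and energies are all computed at B3LYP-D3(BJ)/def2-SVP in the gas phase. In electronic energy the reaction energy is 16.9 kcal/mol, with zero-point energy 14.3 kcal/mol: this step's correction comes to -2.6 kcal/mol. Zero-point energy is what vibrations hold even at absolute zero; one molecule ends as two, so some vibrations have turned into free motion, and the product side holds less zero-point energy. Across all classes, over 8,144 computed steps in which one molecule becomes two (none larger than 24 non-hydrogen atoms), the corrections centre on a median of -3.8 kcal/mol, with four in five between -5.0 kcal/mol and -2.4 kcal/mol; where no class is known, take 3.8 kcal/mol off the electronic reaction energy and keep a margin of 1.4 kcal/mol. For the 83 steps counted in this class alone the correction has a median of -2.5 kcal/mol and spans -2.8 kcal/mol to -2.0 kcal/mol in four cases of five; this step's own correction lies inside that range. Knowing the class sharpens the estimate: take 2.5 kcal/mol off the electronic reaction energy of a further step to reach the one with zero-point energy, margin 0.5 kcal/mol, that range's farthest reach from its median; both margins are on the correction between the two kinds of energy, neither on the level's own error. On this step, by the count of molecules alone, 16.9 kcal/mol less 3.8 kcal/mol gives 13.1 kcal/mol, 1.2 kcal/mol from the computed 14.3 kcal/mol: inside the count's margin of 1.4 kcal/mol. The class's rule yields 16.9 kcal/mol less 2.5 kcal/mol, that is 14.4 kcal/mol, and leaves 0.1 kcal/mol to the computed 14.3 kcal/mol: inside the class's margin of 0.5 kcal/mol; of the two the class's rule lands nearer.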